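`[CH:5]#[N+:4][S-:8].c1csc([CH:1]=[O:9])c1`

In the reaction as drawn, a lone hydrogen sits on C5, while a hydrogen and a thiophene ring sit on C1: `[CH:5]#[N+:4][S-:8].c1csc([CH:1]=[O:9])c1>>c1csc([C@H:1]2[S:8][N:4]=[CH:5][O:9]2)c1`. The step drawn here, read from left to right, is a 1,3-dipolar cycloaddition of a nitrile sulfide to a carbonyl group. The first reactant, `[CH:5]#[N+:4][S-:8]`, is a chain of three heavy atoms, C5, N4 and S8. A triple bond joins C5 to N4, N4 carries the formal positive charge, and the terminal atom S8 carries the formal negative charge. The hydrogen on C5 is the one substituent on this chain. The second reactant, `[O:9]=[CH:1]c1cccs1`, is an aldehyde. Its carbonyl carbon C1 is double-bonded to O9 and attached to the thiophene ring at the carbon next to the ring sulfur. The thiophene ring has five atoms as drawn, four carbons and one sulfur. Its atoms carry no labels in the reaction, and the ring is drawn unchanged on both sides.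

Two bonds form between the two molecules. C5-O9 joins the carbon end of the nitrile sulfide to the carbonyl oxygen, and S8-C1 joins its sulfur end to the carbonyl carbon. O9-C1 drops to a single bond. C5-N4, drawn triple in the reactant, is drawn double in the product. The product holds one new ring of five atoms, made up of O9, C5, N4, S8 and C1. In it, C5 bears its hydrogen, O9 and the double bond to N4, while N4 and S8 carry no formal charge. C1 bears O9, S8, its hydrogen and the thiophene ring, and is drawn as a stereocentre of one configuration.

On geometries from B3LYP-D3(BJ)/def2-SVP throughout: electronic energies in the gas phase, with barriers from the separated molecules. This step's barrier reads 10.6 kcal/mol at B3LYP/def2-SVP and 4.2 kcal/mol at B3LYP-D3(BJ)/def2-SVP, a move by -6.4 kcal/mol. For that change the class's median is -7.5 kcal/mol over 35 steps computed alike; eight of ten lie between -9.1 kcal/mol and -5.8 kcal/mol; this step lies inside that span. In eight of ten or more of these steps the class's median, added to the barrier at B3LYP/def2-SVP, gave the barrier at B3LYP-D3(BJ)/def2-SVP to within 1.7 kcal/mol: on a next step of the class computed alike allow for that much. For this step the sum is 3.1 kcal/mol and the barrier at B3LYP-D3(BJ)/def2-SVP 4.2 kcal/mol: 1.1 kcal/mol apart, within the allowance; taken as it is, the barrier at B3LYP/def2-SVP misses that at B3LYP-D3(BJ)/def2-SVP by 6.4 kcal/mol; this step is one of the 35 steps counted.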